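How far apart do two calculations put the barrier of this step, and what should I allow for on a next step of its kind?

Take the drawing, `C[N+:2](C)(C)[N-:9][C:7](=[O:5])[c:6]1cccc(F)c1>>C[N:2](C)C.Fc1ccc[c:6]([N:9]=[C:7]=[O:5])c1`. On the left, N2 carries three methyl groups and a formal positive charge, and it is bonded to N9, which carries a formal negative charge. N9 is also bonded to the carbonyl carbon C7, and C7 holds O5 by a double bond and the aryl ring through C6. That ring has a fluorine meta to C6.

The step drawn here, read from left to right, is a Curtius-type rearrangement of an N-acyl aminimide, the carbon group passing from the acyl carbon to nitrogen as the tertiary amine leaves.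

Now take the bonds one at a time. N9-N2 breaks, and N2 leaves as neutral trimethylamine, `CN(C)C`. C6-C7 breaks and C6-N9 forms, which gives the ring carbon C6 a bond to N9 in place of its bond to C7. The new molecule is the aryl isocyanate `[O:5]=[C:7]=[N:9][c:6]1cccc(F)c1`: C7 now bears double bonds to N9 and to O5, and N9 bears the ring. Both formal charges of the reactant are gone.

The geometries come from B3LYP-D3(BJ)/def2-SVP; the barriers, electronic energies in the gas phase, count from the reactant at its lowest located minimum. From B3LYP/def2-SVP to B3LYP-D3(BJ)/def2-SVP this step's barrier goes from 33.9 kcal/mol to 35.9 kcal/mol: by +2.0 kcal/mol. In its class, 33 steps computed alike, the same change comes to +1.9 kcal/mol in the median and to between +1.3 kcal/mol and +2.1 kcal/mol in eight of ten: this step lies inside that span. The barrier at B3LYP-D3(BJ)/def2-SVP of a next step computed alike is estimated by its barrier at B3LYP/def2-SVP with the class's median added, give or take 0.6 kcal/mol: eight of ten or more of the steps counted came within the allowance. Left as they are, this step's two barriers are 2.0 kcal/mol apart; once the median is added the distance is 0.1 kcal/mol (the sum: 35.8 kcal/mol): within the allowance. The 33 steps counted include this step.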